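Look first at what the forecaster could see, and what it could not. It had the structures, the bonds that change and the question; it had no number from the calculation. Here is the drawing it worked from: `c1c(ccc(-c2nn3c(C[N:5](CC3)C)n2)c1)-c1c(F)cc(N2C(=O)O[C@@H](CNC(=O)C)C2)cc1.[CH3:8][Cl:9]>>C1N(C(O[C@H]1CNC(C)=O)=O)c1cc(F)c(-c2ccc(-c3nn4CC[N+:5](C)(Cc4n3)[CH3:8])cc2)cc1.[Cl-:9]`. In kind, the step is a substitution of halide by a tertiary amine. What can you read off this yourself? N5 is a ring nitrogen that carries a methyl group, and C8 is the carbon of the chloromethane. N5-C8 forms and C8-Cl9 breaks. The left side shows two neutral molecules, and the right side shows a positively charged nitrogen and a chloride ion. What can you not read off? You cannot read how high the barrier is, or how long the two bonds are at the saddle point.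

How high should that barrier be? The forecaster reasoned that the cost of pulling charge apart would dominate the saddle point. It thought that three alkyl substituents would make N5 a fairly good nucleophile. It also reasoned that the methylene beside the electron-poor triazole ring would withdraw some density from N5. The forecaster argued that the large aryl and triazole framework could stabilise the growing positive charge. It pictured the acidic hydrogens next to N5 reaching toward the departing chloride. Long-range attractions should lower the number further, the forecaster reasoned.

And the two bonds? The forecaster expected C8-Cl9 to be stretched a good deal beyond its length in the reactant. It expected N5-C8 to stay well above its final length. It reasoned that a tertiary nitrogen would keep this bond somewhat longer than a small amine would.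

Now for the calculation. Behind structures and energies stands OrbMol v2, which is a neural network potential. Gas-phase electronic energy is meant, measured from the separate molecules, save where noted. How high is the climb, then? The step has a barrier that comes to 32.6 kcal/mol. The blind guess of 23.0 kcal/mol for the barrier was 9.6 kcal/mol too low. The barrier belongs to one initial conformer.

Next, the geometry. GFN2-xTB supplied both the charges and the Wiberg bond orders. Take the bond that forms. The optimised saddle point has N5-C8 measuring 1.90 Å at the saddle. The forecast of 1.97 Å for N5-C8 proved 0.07 Å too long. The product shows N5-C8 at 1.50 Å at the path's end. The same bond appears at the saddle point as N5-C8 with a bond order of 0.43 at the saddle.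

What about the bond that breaks? The saddle point carries C8-Cl9 with a bond order of 0.49. In the reactant you find C8-Cl9 at 1.78 Å at the path's start, and the saddle point has a C8-Cl9 separation of 2.35 Å at the saddle point. The guess of 2.40 Å for C8-Cl9 came out 0.05 Å too long. The potential was built to copy ωB97M-V in def2-TZVPD.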